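Question: for the addition of `CC(=O)[C:4]#[N+:6][O-:9]` to `[CH:3]#[C:1]C` that gives `CC(=O)c1cc(C)on1`, how high is the barrier, and how does the number depend on the level at which the energy is evaluated?

Answer. Two bonds have to be made: C4-C3 forms and O9-C1 forms. The labelled reaction is `CC(=O)[C:4]#[N+:6][O-:9].C[C:1]#[CH:3]>>CC(=O)[c:4]1[n:6][o:9][c:1](C)[cH:3]1`. C4 is the carbon of the first molecule that bears the acetyl group, and it is joined through N6 to O9, the oxygen with the formal negative charge. C3 is the end of the alkyne that bears hydrogen, and C1 is the end that bears the methyl group. As drawn, the triple bond C4-N6 and the triple bond C3-C1 both give up a bond, and no bond is cut outright. At the saddle point the reacting atoms C4, N6, O9, C1 and C3 form a ring of five atoms. The product as drawn holds these same atoms in a ring, with the methyl group next to the oxygen.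

The saddle point and the minima on both sides were optimised at B3LYP-D3(BJ)/def2-SVP in the gas phase, and every other level is a single point on those structures. A convention is needed for what comes next: unless something else is named, an energy here is an electronic energy at B3LYP-D3(BJ)/def2-SVP in the gas phase, and a barrier is counted from the separated molecules.

How high is the barrier at the level of the geometries? The calculation finds a barrier in electronic energy above the separated molecules at B3LYP-D3(BJ)/def2-SVP in the gas phase that comes to 5.2 kcal/mol. What does the step give back? Here stands a reaction energy of -85.2 kcal/mol in electronic energy between the separate, relaxed molecules of the two sides at B3LYP-D3(BJ)/def2-SVP in the gas phase.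

What does each of the other three levels say of the same saddle point? The next one yields a barrier in electronic energy above the separated molecules at PBE0-D3(BJ)/def2-TZVP//B3LYP-D3(BJ)/def2-SVP in the gas phase that comes to 7.3 kcal/mol. Against the level of the geometries, going from B3LYP-D3(BJ)/def2-SVP to PBE0-D3(BJ)/def2-TZVP//B3LYP-D3(BJ)/def2-SVP, in electronic energy in the gas phase, raises the barrier, counted from the separated molecules, by 2.1 kcal/mol. Its value for the whole step is a reaction energy of -89.4 kcal/mol in electronic energy between the separate, relaxed molecules of the two sides at PBE0-D3(BJ)/def2-TZVP//B3LYP-D3(BJ)/def2-SVP in the gas phase.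

Two levels remain, and their names differ in the basis set alone. With the one comes a barrier in electronic energy above the separated molecules at ωB97X-D/6-311+G(d,p)//B3LYP-D3(BJ)/def2-SVP in the gas phase that comes to 10.7 kcal/mol. As for the shift, going from B3LYP-D3(BJ)/def2-SVP to ωB97X-D/6-311+G(d,p)//B3LYP-D3(BJ)/def2-SVP, in electronic energy in the gas phase, raises the barrier, counted from the separated molecules, by 5.6 kcal/mol. Beside it stands a reaction energy of -86.8 kcal/mol in electronic energy between the separate, relaxed molecules of the two sides at ωB97X-D/6-311+G(d,p)//B3LYP-D3(BJ)/def2-SVP in the gas phase.

With the other basis set the result is a barrier in electronic energy above the separated molecules at ωB97X-D/def2-TZVP//B3LYP-D3(BJ)/def2-SVP in the gas phase that comes to 11.7 kcal/mol. For the step as a whole it has a reaction energy of -86.2 kcal/mol in electronic energy between the separate, relaxed molecules of the two sides at ωB97X-D/def2-TZVP//B3LYP-D3(BJ)/def2-SVP in the gas phase. For the shift of this level, going from B3LYP-D3(BJ)/def2-SVP to ωB97X-D/def2-TZVP//B3LYP-D3(BJ)/def2-SVP, in electronic energy in the gas phase, raises the barrier, counted from the separated molecules, by 6.6 kcal/mol.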